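The case discussed here is one substituted ring, `Clc1cccc([C@H:9]2[CH:3]=[CH:1][CH2:6][N:2]=[N:7]2)c1`, and the structure as drawn already shows which atoms take part. The ring has six atoms, four carbons and two nitrogens, and the two nitrogens are neighbours joined by a double bond. C9 stands next to N7 and is the one stereocentre of the molecule; it carries a hydrogen and a meta-chlorophenyl group. On the other side of the nitrogen pair, C6 stands next to N2 and is a plain methylene with no substituent. Between these two carbons lie C3 and C1, each bearing one hydrogen and joined by the carbon-carbon double bond of the ring. The two bonds from carbon to nitrogen thus differ in what sits at their carbon end: an aryl group at one, only hydrogens at the other.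

The step drawn here, read from left to right, is a retro-Diels-Alder loss of dinitrogen from a 3,6-dihydropyridazine to a diene.

The species drawn on the right are `[CH2:6]=[CH:1]/[CH:3]=[CH:9]/c1cccc(Cl)c1` and `[N:2]#[N:7]`. Two bonds break, C9-N7 and C6-N2. C9-C3 rises to a double bond, and so does C1-C6, while C3-C1 drops to a single bond. N2-N7 goes from the double bond drawn in the ring to the triple bond of dinitrogen. The meta-chlorophenyl group stays on C9, and the double bond at C9 in the diene is drawn trans.

Six bonds change in this one drawing, and the drawing leaves several matters open. Where on the path does the transition state lie? How high is the barrier? Do C9-N7 and C6-N2 change together or one after the other? Does the path run in one stage or in two? What reaction energy does the step have? These are matters for the calculation, and the discussion below keeps to this one compound and this one path.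

Two conventions apply to all that comes next. The level is B3LYP-D3(BJ)/def2-SVP in the gas phase and the energies are given in electronic energy, unless something else is named; a barrier is counted from the minimum at the reactant end of the path. The charges are IAO charges and the bond orders are of Wiberg's kind, in the IAO basis.

The bonds to watch are the two that break, and the place to begin is near the start of the stretch in which the bonds change. At 3% of the stretch of the path in which the bonds change the electronic energy at B3LYP-D3(BJ)/def2-SVP in the gas phase is 2.0 kcal/mol above the minimum at the reactant end of the path, with C9-N7 at 1.63 Å (bond order 0.83), C6-N2 at 1.53 Å (0.91).

Attention turns next to the saddle point. The transition state comes at 27% of the stretch of the path in which the bonds change, and judged by how far the bond changes have come, the transition state is early. For the height of this saddle point, the calculation finds a barrier in electronic energy above the minimum at the reactant end of the path at B3LYP-D3(BJ)/def2-SVP in the gas phase that comes to 5.9 kcal/mol, beside a barrier in electronic energy above the minimum at the reactant end of the path at ωB97M-V/def2-TZVP//B3LYP-D3(BJ)/def2-SVP in the gas phase that comes to 10.1 kcal/mol.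

The question of sequence concerns the two carbon-nitrogen bonds, and each can be followed on its own. C9-N7 is half changed at 32% of the stretch of the path in which the bonds change. C6-N2 is half changed at 41% of that stretch. As for the form of the whole path, the path runs in one stage.

The next place to look lies beyond the transition state, with the same two bonds in view. At 51% of the stretch of the path in which the bonds change the electronic energy at B3LYP-D3(BJ)/def2-SVP in the gas phase is 2.3 kcal/mol below the minimum at the reactant end of the path, with C9-N7 at 2.13 Å (bond order 0.24), C6-N2 at 1.96 Å (0.34). At 51% of that stretch the path is not yet at its end: the energy there lies 34.3 kcal/mol above the minimum at the product end of the path. The step has a -36.6 kcal/mol reaction energy in electronic energy between the minima at the two ends of the path at B3LYP-D3(BJ)/def2-SVP in the gas phase.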